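On seeing `N[NH:2][NH:1]/[C:9](N)=[CH:5]\O` beside `N[N-:2]/[NH+:1]=[C:9](/N)[CH2:5]O`, the forecaster thought of an intramolecular shift of one hydrogen atom. As drawn, H2 sits on N2, the middle nitrogen of a chain of three nitrogen atoms. N2 is bonded to N1, N1 to C9, and C9 carries an amino group and a double bond to C5, the carbon that bears the hydroxyl group. In the product the N2-H2 bond is broken and the C5-H2 bond is formed. The double bond is then drawn between C9 and N1, with a formal positive charge on N1 and a formal negative charge on N2. The reacting atoms N2, N1, C9, C5 and H2 make a ring of five atoms at the transition state.

The forecaster reasoned that such a ring would be cramped for a hydrogen transfer, so that the angle at the moving hydrogen would have to bend and the barrier would go up. It reasoned that a carbon atom would take up a hydrogen reluctantly, and that C5 would have to pucker to receive it. The amino group on C9 and the hydroxyl group on C5 were expected to make C5 nucleophilic enough to help somewhat, though the forecaster was mistaken about the hydroxyl group, which as a π donor enriches C9 rather than C5. The amino group on N2 was expected to steady the negative charge growing on that atom slightly. The forecaster judged that the product, with its separated charges and nothing around it to solvate them, should lie well above the reactant. From this the forecaster inferred that the transition state would look much like the product, and that it would be late. The new bond to carbon was expected to be fairly short by then, and the old bond to nitrogen was expected to be well stretched. The barrier was expected to be high.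

Geometry comes before energy. At the start of the path the optimised structure has N2-H2 measuring 1.03 Å at the reactant end of the path. The saddle point shows N2-H2 measuring 1.46 Å at the transition state. On this distance, the forecast of 1.42 Å for N2-H2 was 0.04 Å too short, which counts as a hit. The bond to carbon is the other coordinate of the transfer, and the same structure has C5-H2 measuring 1.34 Å. The forecast of 1.32 Å for C5-H2 was 0.02 Å too short, which counts as a hit. When the transfer is complete, the calculation finds C5-H2 measuring 1.11 Å at the product end of the path.

The cost of reaching this geometry needs a convention: unless something else is named, an energy here is an electronic energy at ωB97M-V/def2-TZVP on geometries from B3LYP-D3(BJ)/def2-SVP in the gas phase, and a barrier is counted from the minimum at the reactant end of the path. The product minimum is placed by a reaction energy of 24.2 kcal/mol in electronic energy between the minima at the two ends of the path at ωB97M-V/def2-TZVP//B3LYP-D3(BJ)/def2-SVP in the gas phase. The climb to the saddle point comes out as a 47.8 kcal/mol barrier in electronic energy above the minimum at the reactant end of the path at ωB97M-V/def2-TZVP//B3LYP-D3(BJ)/def2-SVP in the gas phase. For this height, the blind forecast of 38.0 kcal/mol for the barrier in electronic energy above the minimum at the reactant end of the path at ωB97M-V/def2-TZVP//B3LYP-D3(BJ)/def2-SVP in the gas phase was 9.8 kcal/mol too low.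

What remains is the position of the saddle point along the change in bonding. One definition is needed here: bond orders are Wiberg bond orders in the IAO basis and charges are IAO charges, at B3LYP-D3(BJ)/def2-SVP. The two bonds to the moving hydrogen appear as C5-H2 with a bond order of 0.53 at the transition state and N2-H2 with a bond order of 0.38. The skeleton of the ring has C9-C5 with a bond order of 1.13 and N1-N2 with a bond order of 1.04. Counted as progress, C5-H2 stands at 56% of its change in bond order, and N2-H2 stands at 58% of its change in bond order. On average the two forming and breaking bonds stand at 57% of their change in bond order. The calculation also assigns a synchronicity of 0.98 at the transition state, and along the path the bonds change in one stage. As to where the saddle point lies, the blind forecast that the transition state would be late does not hold: this is a central transition state.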